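Which bonds does the step `C[C:3](C)=[S+:6][O-:1].CC(=O)O[C:4]1=[CH:9]CCC1>>CC(=O)O[C@:4]12CCC[C@H:9]1[C:3](C)(C)[S:6][O:1]2` make and break, and where does it stand in its class? C3-C9 and O1-C4 have to be made, and no drawn bond is broken outright. The step drawn here, read from left to right, is a 1,3-dipolar cycloaddition of a sulfine (a thiocarbonyl oxide) to an alkene. The group on the reacting carbon of the ring sits under the dipole's middle atom, and the ring that holds the reacting double bond points away from that atom. One molecule on the left, `C[C:3](C)=[S+:6][O-:1]`, is a chain of C3, S6 and O1. C3 bears two methyl groups and a double bond to S6; S6 carries the formal positive charge, and O1, singly bonded to S6, carries the formal negative charge. The other molecule on the left, `CC(=O)O[C:4]1=[CH:9]CCC1`, is a cyclopentene whose double bond joins C4 and C9. C4 bears the oxygen of an acetate ester and a ring methylene group, and C9 bears one hydrogen and a ring methylene group. The right side holds one neutral molecule, `CC(=O)O[C@:4]12CCC[C@H:9]1[C:3](C)(C)[S:6][O:1]2`. In it, C3-S6 drops to a single bond, and C9-C4 drops to a single bond. A new five-membered ring runs through C3, S6, O1, C4 and C9, and it shares C9-C4 with the carbocycle. C4 now bears two oxygens, O1 and the ester oxygen. The product is drawn with a defined configuration at C4 and at C9. The comparison is of electronic energies in the gas phase; reaction energies are differences between the separate, relaxed molecules of the two sides; the geometries come from B3LYP-D3(BJ)/def2-SVP and stay the same at both levels. For this step the calculation gives a reaction energy of -44.6 kcal/mol at B3LYP-D3(BJ)/def2-SVP and of -39.0 kcal/mol at ωB97M-V/def2-TZVP; that is a shift of +5.6 kcal/mol. For this class (512 counted steps), the median shift is +8.1 kcal/mol, with eight of ten between +6.5 kcal/mol and +9.6 kcal/mol; this step is not among those counted; it lies under that span. For a further step in this class, add 8.1 kcal/mol to its reaction energy at B3LYP-D3(BJ)/def2-SVP to estimate the one at ωB97M-V/def2-TZVP; 1.6 kcal/mol is the margin (how far that span reaches from its median); what the margin covers is the shift's spread among the counted steps, not the error of either level. This step by the rule: -44.6 kcal/mol plus 8.1 kcal/mol comes to -36.5 kcal/mol; the calculation at ωB97M-V/def2-TZVP has -39.0 kcal/mol, a gap of 2.5 kcal/mol, outside the margin.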